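What sits on the atoms that react? The drawing settles that: `CC[N-:1]/[N+:6](C)=[N:7]/C.O=[N+]([O-])[CH:9]=[CH2:5]>>CC[N:1]1[N:6](C)[N:7](C)[CH2:5][C@@H:9]1[N+](=O)[O-]`. N1 bears an ethyl group and the formal negative charge. N6, its neighbour, bears a methyl group and the formal positive charge, and N7 bears a methyl group. On the alkene, C9 carries the nitro group and C5 is a methylene end. The step drawn here, read from left to right, is a 1,3-dipolar cycloaddition of an azimine to an alkene. N1-C9 and N7-C5 are the two new bonds. N7-N6 drops to a single bond, and so does C5-C9. The product holds a ring of five atoms, three nitrogens and two carbons.

What should such a pair do? The forecaster reasoned that the nitrogen chain and its alkyl groups pushed the dipole's occupied orbital up. It reasoned that the nitro group pulled the alkene's empty orbital down. That pairing should give a strong frontier orbital interaction. The forecaster argued that joining N1 to the nitro-bearing carbon would keep the barrier somewhat above a perfect match. Two sigma bonds replacing two pi bonds should favour the product. The forecaster thought that two nitrogen-nitrogen single bonds in a saturated ring would take some of that back, and that using up a stabilised dipole would do the same. It expected a clearly exothermic step but not an extreme one.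

Any height needs its terms stated: unless something else is named, barriers are counted from the separated molecules and given in electronic energy, in the gas phase, at ωB97M-V/def2-TZVP//B3LYP-D3(BJ)/def2-SVP. This step's numbers are for its exo transition state. The calculation finds a 10.5 kcal/mol barrier at ωB97M-V/def2-TZVP//B3LYP-D3(BJ)/def2-SVP in the gas phase, in electronic energy, above the separated molecules. On that height, the blind forecast of 12.0 kcal/mol for the barrier in electronic energy above the separated molecules at ωB97M-V/def2-TZVP//B3LYP-D3(BJ)/def2-SVP in the gas phase lies 1.5 kcal/mol over the calculated value and counts as a hit.

Is one number the whole answer? Take the motion of the nuclei at rest: the saddle point then stands at a 12.5 kcal/mol barrier at ωB97M-V/def2-TZVP//B3LYP-D3(BJ)/def2-SVP in the gas phase, in electronic energy with zero-point energy, above the separated molecules. Thermal terms come next, and the climb comes out as an 11.8 kcal/mol barrier at ωB97M-V/def2-TZVP//B3LYP-D3(BJ)/def2-SVP in the gas phase, in enthalpy, above the separated molecules. The free energy of activation is the gap in free energy between the saddle point and the starting state, the quantity that enters a rate constant. Here the climb comes out as a 25.6 kcal/mol barrier at ωB97M-V/def2-TZVP//B3LYP-D3(BJ)/def2-SVP in the gas phase, in free energy (harmonic, 1 atm), above the separated molecules. Does the treatment of the low modes matter? That treatment brings a 26.1 kcal/mol barrier at ωB97M-V/def2-TZVP//B3LYP-D3(BJ)/def2-SVP in the gas phase, in free energy (low modes after Grimme, 1 atm), above the separated molecules. And the standard state? The two values for the other standard state are a 23.7 kcal/mol barrier at ωB97M-V/def2-TZVP//B3LYP-D3(BJ)/def2-SVP in the gas phase, in free energy (harmonic, 1 M), above the separated molecules and a 24.2 kcal/mol barrier at ωB97M-V/def2-TZVP//B3LYP-D3(BJ)/def2-SVP in the gas phase, in free energy (low modes after Grimme, 1 M), above the separated molecules.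

From where should the count start? A complex of the two partners offers a second zero. Counted from there, the calculation reports a 13.7 kcal/mol barrier at ωB97M-V/def2-TZVP//B3LYP-D3(BJ)/def2-SVP in the gas phase, in electronic energy, above the complex of the two partners. Counted from the complex of the two partners the barrier in electronic energy at B3LYP-D3(BJ)/def2-SVP in the gas phase is 6.0 kcal/mol higher than counted from the separated molecules. One caution: in a basis of this size each partner borrows the other's basis functions once the two are close, which lowers the complex and the transition state by a few kcal/mol against the separated molecules (basis-set superposition). The same complex carries a 17.2 kcal/mol barrier at ωB97M-V/def2-TZVP//B3LYP-D3(BJ)/def2-SVP in the gas phase, in free energy (harmonic, 1 atm), above the complex of the two partners.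

Where does the step lead? The path shows a -27.7 kcal/mol reaction energy at ωB97M-V/def2-TZVP//B3LYP-D3(BJ)/def2-SVP in the gas phase, in electronic energy, between the minima at the two ends of the path. The calculation also has a -22.4 kcal/mol reaction energy at B3LYP-D3(BJ)/def2-SVP in the gas phase, in electronic energy, between the minima at the two ends of the path. The step has a -40.2 kcal/mol reaction energy at ωB97M-V/def2-TZVP//B3LYP-D3(BJ)/def2-SVP in the gas phase, in electronic energy, between the separate, relaxed molecules of the two sides. The blind forecast of -32.0 kcal/mol for the reaction energy in electronic energy between the separate, relaxed molecules of the two sides at ωB97M-V/def2-TZVP//B3LYP-D3(BJ)/def2-SVP in the gas phase lies 8.2 kcal/mol over the calculated value.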